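The ring in which the bonds change has six atoms at the transition state, and they can be read off the reaction as drawn, `CO[B:6](OC)[CH2:9][CH:4]=[CH2:2].FC[CH:7]=[O:1]>>CO[B:6](OC)[O:1][C@@H:7](CF)[CH2:2][CH:4]=[CH2:9]`: B6, C9, C4, C2, C7 and O1, in that order round the ring. At the saddle point this ring is a chair.

Start with the two partners. The boron reagent `[CH2:2]=[CH:4][CH2:9][B:6](OC)OC` is a three-carbon allyl chain with boron on one end: C9 is the methylene carbon bonded to B6, C4 is the middle carbon, and C2 is the terminal methylene of the double bond. B6 also carries two methoxy groups, and both stay on boron through the step. The aldehyde `[O:1]=[CH:7]CF` brings C7, the carbonyl carbon, and O1, the carbonyl oxygen. A fluoromethyl group is attached to C7, and it stays there.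

Now push the arrows round the ring. The terminal carbon C2 attacks C7, and C2-C7 forms. O1 reaches over to boron, and B6-O1 forms. C9-B6 breaks. C4-C9 rises to a double bond, C2-C4 drops to a single bond, and O1-C7 drops to a single bond. That makes two bonds formed and one broken, all in the same step.

Look at what comes out, the product `[CH2:9]=[CH:4][CH2:2][C@H:7](CF)[O:1][B:6](OC)OC`. The allyl chain has turned round: C9, the carbon that held boron, ends as the terminal methylene of the new double bond, and C2, the old terminal carbon, is now the one attached to C7. C7 carries four different groups, namely hydrogen, the fluoromethyl group, O1 and C2, so it is a stereocentre as drawn. Boron has moved from carbon to oxygen: B6 is now bonded to O1 and its two methoxy groups, which makes the product a borate ester.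

How high is the barrier to this step?

Each number in a solvent rests on single points at the gas-phase geometries, in electronic energy at B3LYP-D3(BJ)/def2-SVP, and is set against the gas phase; the barrier is counted from the complex of the two partners; up to 0.5 kcal/mol counts as about the same.

The calculation gives this step a barrier of 9.4 kcal/mol in the gas phase.

The conductor-like model lowers the barrier by 0.5 kcal/mol in acetonitrile and lowers it by 0.2 kcal/mol in toluene: both count as about the same as in the gas phase.

SMD lowers the barrier by 0.5 kcal/mol in acetonitrile and lowers it by 0.1 kcal/mol in toluene: both count as about the same as in the gas phase.

Which of the two continuum models is used, the conductor-like one or SMD, moves the barrier by no more than 0.5 kcal/mol for either solvent.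

The charges are IAO charges.

The labelled atoms are O1 and C7 of the carbonyl group, C2, C4 and C9 of the allyl chain, and the boron B6; at them C2-C7 and B6-O1 form, C9-B6 breaks, C4-C9 rises to a double bond, and C2-C4 and O1-C7 each drop to a single bond.

Signs aside, the labelled atoms bear 0.21 e less charge at the transition state than at the reactant end of the path.

In every 100 steps computed alike whose labelled atoms bear over 0.10 e less charge, signs aside, at the transition state, acetonitrile in the conductor-like model lowers the barrier in 31, raises it in 33 and leaves it about the same in 36: this step belongs to the 36 with about the same barrier; in SMD acetonitrile leaves this step's barrier about the same.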